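Take the labelled reaction and read off the bonds: `CC[C:6](C)=[N+:8]=[N-:1].CCC[C:9]#[C:2]C>>CCC[C:9]1=[C:2](C)[C@@:6](C)(CC)[N:8]=[N:1]1`. You have to make two new bonds, C6-C2 and N1-C9. And the old ones? C6-N8 drops to a single bond, and C2-C9 drops to a double bond. C6 keeps its methyl and ethyl groups, C2 keeps its methyl group, and C9 keeps its propyl group. The product, `CCC[C:9]1=[C:2](C)[C@@:6](C)(CC)[N:8]=[N:1]1`, holds a five-membered ring of C9, C2, C6, N8 and N1.

The step drawn here, read from left to right, is a 1,3-dipolar cycloaddition of a diazo compound to an alkyne.

Now, how high is the barrier of this step? Before you answer, ask two further things. Which kind of energy do you mean? And from which starting point do you count? Every number in this lecture belongs to one and the same saddle point, and each of them is correct. For a start, the level is ωB97M-V/def2-TZVP//B3LYP-D3(BJ)/def2-SVP in the gas phase, the energies are given in electronic energy and a barrier is counted from the separated molecules, unless something else is named.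

On that footing the step has a 15.5 kcal/mol barrier in electronic energy above the separated molecules at ωB97M-V/def2-TZVP//B3LYP-D3(BJ)/def2-SVP in the gas phase.

Now walk through the kinds of energy, one at a time. What do you get with zero-point energy? The step carries a 16.5 kcal/mol barrier in electronic energy with zero-point energy above the separated molecules at ωB97M-V/def2-TZVP//B3LYP-D3(BJ)/def2-SVP in the gas phase. And for enthalpy? Here you read a 15.9 kcal/mol barrier in enthalpy above the separated molecules at ωB97M-V/def2-TZVP//B3LYP-D3(BJ)/def2-SVP in the gas phase. Free energy is the next stop, and the same saddle point has a 30.3 kcal/mol barrier in free energy (harmonic, 1 atm) above the separated molecules at ωB97M-V/def2-TZVP//B3LYP-D3(BJ)/def2-SVP in the gas phase. What about the treatment of the low modes? Next comes a 30.5 kcal/mol barrier in free energy (low modes after Grimme, 1 atm) above the separated molecules at ωB97M-V/def2-TZVP//B3LYP-D3(BJ)/def2-SVP in the gas phase.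

What is left? The standard state, which is the reference concentration assigned to each dissolved species when its free energy is quoted. You now have a 28.4 kcal/mol barrier in free energy (harmonic, 1 M) above the separated molecules at ωB97M-V/def2-TZVP//B3LYP-D3(BJ)/def2-SVP in the gas phase and a 28.6 kcal/mol barrier in free energy (low modes after Grimme, 1 M) above the separated molecules at ωB97M-V/def2-TZVP//B3LYP-D3(BJ)/def2-SVP in the gas phase.

Up to now, every number has had the separated molecules as its zero. Yet the two partners can also sit in a complex at the reactant end of the path, and that minimum is a starting point of its own. Count from there, and the step has an 18.9 kcal/mol barrier in electronic energy above the complex of the two partners at ωB97M-V/def2-TZVP//B3LYP-D3(BJ)/def2-SVP in the gas phase. For free energy, the same zero gives a 23.3 kcal/mol barrier in free energy (harmonic, 1 atm) above the complex of the two partners at ωB97M-V/def2-TZVP//B3LYP-D3(BJ)/def2-SVP in the gas phase.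

How far apart do the two zeros lie? Counted from the complex of the two partners the barrier in electronic energy at B3LYP-D3(BJ)/def2-SVP in the gas phase is 4.9 kcal/mol higher than counted from the separated molecules. The depth of the complex is no sharp number here: in a double-zeta basis close partners borrow each other's basis functions, and that lowers both the complex and the transition state by a few kcal/mol against the separated molecules.

Where does the step lead, then? The path has a -55.6 kcal/mol reaction energy in electronic energy between the minima at the two ends of the path at ωB97M-V/def2-TZVP//B3LYP-D3(BJ)/def2-SVP in the gas phase. The same path has a -50.5 kcal/mol reaction energy in electronic energy between the minima at the two ends of the path at B3LYP-D3(BJ)/def2-SVP in the gas phase.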